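The bonds to watch in `[c:7]1c(C)c(Cl)cc(c1N(C(CN1C[C@H](Oc2c1cccc2)C(=O)NC)=O)C[CH:4]=[CH2:5])OC>>c12ccccc2O[C@@H](CN1CC(N1c2c(OC)cc(c(C)[c:7]2[CH2:5][CH:4]C1)Cl)=O)C(=O)NC` are C5-C7, which has to be made, and C5-C4, which becomes single; nothing is drawn as breaking. The change drawn is an attack of an aryl radical on an allyl group that makes a six-membered ring. C7 is the aryl ring carbon with the open valence. It has two ring neighbours: the carbon that bears the amide nitrogen and the carbon that bears the methyl group. The chlorine sits next to that methyl-bearing carbon, and the methoxy group sits on the other ring neighbour of the nitrogen-bearing carbon. C5 is the terminal methylene carbon of the allyl group. C4 is the carbon between C5 and the methylene group on nitrogen, and in the product as drawn it carries the unpaired electron.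

Two things stay open from the drawing alone: how far apart do C5 and C7 stand at the transition state, and how long is C5-C4 there? The calculation gives C5-C7 at 2.30 Å in the transition structure, beside C5-C7 measuring 1.51 Å at the product end of the path. For the allyl double bond, the optimised structures have C5-C4 of length 1.32 Å at the reactant end of the path, C5-C4 at 1.35 Å in the transition structure and C5-C4 at 1.49 Å at the product end of the path.

How high is the climb, and where does the step finish? OrbMol v2 (a neural network potential) produced energies and structures. For the energies here, barriers count from the minimum on the reactant side, as gas-phase electronic energy. This ring closure has a barrier that comes to 8.1 kcal/mol. On the energy balance, this step has a reaction energy of -36.1 kcal/mol between the two end minima. The path was traced from a single initial conformer. The potential approximates ωB97M-V with def2-TZVPD.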